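Study notes, one step. Start at the reactant end, with every bond as drawn on the left side. The step as drawn: `[BH3-:1][NH3+:6].CCC[N:4]=[C:9](C)C>>[BH2:1][NH2:6].CCC[NH:4][CH:9](C)C`. The step drawn here, read from left to right, is a transfer of two hydrogens from an amine borane to an imine.

Left side, atom by atom. B1 is bonded to N6 and to three hydrogens, and H1 is the one among them that moves. N6 is bonded to B1 and to three hydrogens, and H6 is the one there that moves. So B1 and N6 each hold four bonds, with a formal minus on B1 and a formal plus on N6. The other molecule is neutral: N4 carries the propyl chain and a double bond to C9, and C9 carries two methyl groups.

Right side. The former H6 is bonded to N4 and the former H1 is bonded to C9. B1 and N6 are still joined, each with two hydrogens, so each now holds three bonds, and neither carries a formal charge. The propyl chain and the two methyl groups stay as drawn on both sides. So H6-N6 breaks and H6-N4 forms; B1-H1 breaks and H1-C9 forms. C9-N4 drops to a single bond. H6 goes from nitrogen to nitrogen, H1 from boron to carbon. Those two hydrogens are the atoms to track.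

Two conventions for everything below. By bond order is meant the Wiberg bond order in the IAO basis. Unless something else is named, an energy here is an electronic energy at B3LYP-D3(BJ)/def2-SVP in the gas phase, and a barrier is counted from the complex of the two partners.

Where on the path does the transition state lie? The transition state lies at 33% of the stretch of the path in which the bonds change. In the calculation, with H6 and H1 in view, at 33% of the stretch of the path in which the bonds change the electronic energy at B3LYP-D3(BJ)/def2-SVP in the gas phase is 18.3 kcal/mol above the complex of the two partners, with H6-N4 at 1.24 Å (bond order 0.50), H1-C9 at 1.71 Å (0.21), H6-N6 at 1.35 Å (0.41), B1-H1 at 1.31 Å (0.71). The climb comes out as a barrier of 18.3 kcal/mol in electronic energy above the complex of the two partners at B3LYP-D3(BJ)/def2-SVP in the gas phase. Beside it stands a barrier of 22.2 kcal/mol in electronic energy above the complex of the two partners at ωB97M-V/def2-TZVP//B3LYP-D3(BJ)/def2-SVP in the gas phase.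

How far have the bond changes come at that saddle point? Judged by how far the bond changes have come at the transition state, 37% on average (under 40% early, over 60% late), the transition state is early; the per cent of the stretch says where it lies on the way, which is another measure. Which of the two new bonds has come further there? At the transition state, H1-C9 is less advanced than H6-N4.

Do H6-N6 and H6-N4 change together or one after the other? Along the path H6-N6 and H6-N4 change together. Where along the stretch are B1-H1 and H1-C9 half changed? B1-H1 is half changed at 45% of the stretch of the path in which the bonds change, and H1-C9 is half changed at 47% of that stretch. Along the path the bonds change in one stage.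

Now N4 and C9, the two atoms that take up H6 and H1: at 100% of the stretch of the path in which the bonds change the electronic energy at B3LYP-D3(BJ)/def2-SVP in the gas phase is 10.5 kcal/mol below the complex of the two partners, with H6-N4 at 1.02 Å (bond order 0.89), H1-C9 at 1.12 Å (0.84), H6-N6 at 2.24 Å (0.02), B1-H1 at 1.86 Å (0.08). At 100% of that stretch the path is not yet at its end: the energy there lies 5.4 kcal/mol above the minimum at the product end of the path. The calculation arrives at a reaction energy of -15.9 kcal/mol in electronic energy between the minima at the two ends of the path at B3LYP-D3(BJ)/def2-SVP in the gas phase.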